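What has to be made and broken in `c1ccc(C[N+:5](=[CH2:2])[CH-:4]/[CH:6]=[CH:9]\[CH3:8])cc1>>c1ccc(C[N:5]([CH3:2])/[CH:4]=[CH:6]\[CH:9]=[CH2:8])cc1`? The bond H8-C2 has to be made and the bond H8-C8 has to be broken.

As drawn, from left to right, this step is a [1,6] shift of hydrogen from a methyl group, cis to the dipole on the far carbon of the vinyl group, to the methylene end of a vinyl azomethine ylide, giving an N-methyl-1-aminodiene.

What does the reactant carry at these atoms? It is neutral overall, with a formal positive charge on N5 and a formal negative charge on C4. N5 is double-bonded to C2, singly bonded to C4, and singly bonded to the methylene carbon of a benzyl group. C2 bears two hydrogens. C4 bears one hydrogen and is bonded to C6. C6 and C9 each bear one hydrogen and are joined by a double bond. C8 is the methyl carbon on C9, and H8 is one of its three hydrogens.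

Which other bonds change as drawn? N5-C2 drops to a single bond, and so does C9-C6. C6-C4 rises to a double bond, and so does C8-C9.

What is new in the product? It carries no formal charge. C2 bears the former H8 as the third hydrogen of a methyl group on N5, and C8 is a terminal methylene carbon with two hydrogens.

Electronic energies in the gas phase, barriers from the reactant at its lowest located minimum; both levels on geometries from B3LYP-D3(BJ)/def2-SVP.

The barrier of this step: 5.6 kcal/mol at B3LYP-D3(BJ)/def2-SVP; 8.0 kcal/mol at B3LYP-D3(BJ)/def2-TZVP; the move, +2.4 kcal/mol.

Computed alike, 127 steps of its class show a median move of +2.2 kcal/mol; between +1.8 kcal/mol and +2.5 kcal/mol fall eight of ten moves: this step lies inside that span.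

Take the barrier at B3LYP-D3(BJ)/def2-SVP of a next step computed alike and add the median of its class; the barrier at B3LYP-D3(BJ)/def2-TZVP should lie within 0.4 kcal/mol of that: eight of ten or more of the counted steps lay inside.

This step's own barriers, 5.6 kcal/mol at B3LYP-D3(BJ)/def2-SVP and 8.0 kcal/mol at B3LYP-D3(BJ)/def2-TZVP, differ by 2.4 kcal/mol; the median puts the sum at 7.8 kcal/mol, a distance of 0.2 kcal/mol: within the allowance.

This step is one of the 127 steps counted.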